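`C/[N:7]=[N+:3](/C)[O-:8].C[CH:9]=[CH2:2]`

Two new bonds have to be made, N7-C9 and O8-C2, and each of them joins one reactant to the other. The reactants are `C/[N:7]=[N+:3](/C)[O-:8]` and `[CH2:2]=[CH:9]C`. N7-N3 drops to a single bond and C9-C2 drops to a single bond, while no bond is drawn as breaking outright. The atoms N7, N3, O8, C2 and C9 close a five-membered ring in `C[C@@H:9]1[CH2:2][O:8][N:3](C)[N:7]1C`, which carries a methyl group on each of N7, N3 and C9. The transition state is endo, and its reacting atoms form a ring of five atoms. How high does this saddle point stand above the two molecules? And how does that height move as one kind of energy gives way to the next? What follows is electronic energy at ωB97M-V/def2-TZVP on geometries from B3LYP-D3(BJ)/def2-SVP in the gas phase wherever nothing else is named, with each barrier counted from the separated molecules. The calculation finds a barrier in electronic energy above the separated molecules at ωB97M-V/def2-TZVP//B3LYP-D3(BJ)/def2-SVP in the gas phase that comes to 29.9 kcal/mol. The first term to place on top of the bare electronic energy is the zero-point energy of the vibrations. With this term the step has a barrier in electronic energy with zero-point energy above the separated molecules at ωB97M-V/def2-TZVP//B3LYP-D3(BJ)/def2-SVP in the gas phase that comes to 31.7 kcal/mol. The next kind of energy takes its place on the same path. The enthalpy of activation is the enthalpy of the saddle point minus that of the separated molecules, the heat taken up at constant pressure in passing from those molecules to the transition state. Going from electronic energy to enthalpy at B3LYP-D3(BJ)/def2-SVP in the gas phase moves the barrier, counted from the separated molecules, by 0.7 kcal/mol, which counts as about the same. The step then stands at a barrier in enthalpy above the separated molecules at ωB97M-V/def2-TZVP//B3LYP-D3(BJ)/def2-SVP in the gas phase that comes to 30.6 kcal/mol. Free energy follows, at first with every vibration treated as harmonic. Going from electronic energy to free energy (harmonic, 1 atm) at B3LYP-D3(BJ)/def2-SVP in the gas phase raises the barrier, counted from the separated molecules, by 14.8 kcal/mol. This gives a barrier in free energy (harmonic, 1 atm) above the separated molecules at ωB97M-V/def2-TZVP//B3LYP-D3(BJ)/def2-SVP in the gas phase that comes to 44.7 kcal/mol. What does the treatment of the low modes do to this figure? With the low modes handled after Grimme, the calculation returns a barrier in free energy (low modes after Grimme, 1 atm) above the separated molecules at ωB97M-V/def2-TZVP//B3LYP-D3(BJ)/def2-SVP in the gas phase that comes to 44.7 kcal/mol. The last choice on this path is the standard state, where the reference passes from a pressure to a concentration. Going from electronic energy to free energy (harmonic, 1 M) at B3LYP-D3(BJ)/def2-SVP in the gas phase raises the barrier, counted from the separated molecules, by 12.9 kcal/mol. For the harmonic treatment the step then has a barrier in free energy (harmonic, 1 M) above the separated molecules at ωB97M-V/def2-TZVP//B3LYP-D3(BJ)/def2-SVP in the gas phase that comes to 42.8 kcal/mol. For the low modes after Grimme, at this standard state, the calculation ends at a barrier in free energy (low modes after Grimme, 1 M) above the separated molecules at ωB97M-V/def2-TZVP//B3LYP-D3(BJ)/def2-SVP in the gas phase that comes to 42.8 kcal/mol.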